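Look at the groups on the reacting atoms in this reaction as drawn: `CC(C)(C)[C:3]#[N+:2][N-:1]C.Cl[C:8]#[CH:7]>>CC(C)(C)[c:3]1[n:2][n:1](C)[c:8](Cl)[cH:7]1`. The step drawn here, read from left to right, is a 1,3-dipolar cycloaddition of a nitrile imine to an alkyne.

What sits on each reacting atom? In the nitrile imine, you can read a chain of three atoms: C3, N2 and N1. C3 carries a tert-butyl group and is joined to N2 by a triple bond. N2 carries the positive formal charge and has no substituent of its own. N1, at the far end of the chain, carries the negative formal charge and a methyl group. The alkyne is chloroethyne: C8 bears the chlorine, C7 bears the one hydrogen, and a triple bond joins the two carbons.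

Which bonds must change? Two new bonds form, C3-C7 and N1-C8. Notice how the ends pair up: the carbon with the tert-butyl group meets the alkyne carbon with the hydrogen, and the nitrogen with the methyl group meets the alkyne carbon with the chlorine. The triple bonds C3-N2 and C7-C8 are each drawn as a ring bond on the product side. At the saddle point, the reacting atoms form a ring of five atoms.

And what is new in the product? You now have a five-membered ring of two nitrogens and three carbons, with no formal charges left. Its substituents are the tert-butyl group on C3, the hydrogen on C7, the chlorine on C8 and the methyl group on N1.

Geometries from B3LYP-D3(BJ)/def2-SVP; on them electronic energies in the gas phase, barriers from the separated molecules. 3.1 kcal/mol at B3LYP-D3(BJ)/def2-SVP, 6.4 kcal/mol at ωB97M-V/def2-TZVP: this step's barrier moves by +3.3 kcal/mol between the two. Over 103 steps of the class, computed alike, that change has a median of +3.5 kcal/mol; its middle eight tenths run from +2.6 kcal/mol to +4.8 kcal/mol: this step lies inside that span. The barrier at B3LYP-D3(BJ)/def2-SVP with the class's median added came within 1.3 kcal/mol of the barrier at ωB97M-V/def2-TZVP in eight of ten or more of these steps: allow for as much on a next step of the class. This step's own sum, 6.6 kcal/mol, misses its barrier at ωB97M-V/def2-TZVP by 0.2 kcal/mol: within the allowance; without the median added the miss is 3.3 kcal/mol; this step is itself among the 103 steps counted.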